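Bonds to track, by label, in `C/C(C1OCCO1)=[C:6]1/[CH2:9][C:3](=O)[O:4]1>>CC(C1OCCO1)=[C:6]=[CH2:9].O=[C:3]=[O:4]`: C9-C3 breaks and O4-C6 breaks. No pair of separate atoms gets joined here. The making happens between atoms already bonded: C9-C6 rises to a double bond, and C3-O4 rises to a double bond.

As drawn, from left to right, this step is a loss of carbon dioxide from a 4-alkylidene beta-lactone to an allene.

Now the reactant, atom by atom. With its labels it is `C/C(C1OCCO1)=[C:6]1/[CH2:9][C:3](=O)[O:4]1`. It holds a four-membered lactone ring. Going round that ring: C6, then C9, then C3, then O4, and back to C6. C9 is a methylene carbon, with two hydrogens, bonded to C6 and C3. C3 is the lactone carbonyl carbon: it carries a doubly bonded oxygen that has no label, plus its single bond to O4. O4 is the ring oxygen, bonded to C3 on one side and to C6 on the other. C6 carries no hydrogen. Besides C9 and O4, its third neighbour is an unlabelled alkene carbon outside the ring, joined to C6 by a double bond. That unlabelled carbon bears two groups: a methyl group and a five-membered ring of two oxygens and three carbons, attached through the carbon between the two oxygens. No atom carries a formal charge.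

Then the products. Cutting C9-C3 and O4-C6 divides the lactone ring atoms into two pairs: C6 with C9, and C3 with O4. The first pair stays in the allene `[CH2:9]=[C:6]=C(C)C1OCCO1`. There C9 is a terminal methylene, C6 is the central carbon with a double bond to each side, and the other end is the unlabelled carbon, still bearing its methyl group and its five-membered ring. The second pair leaves as carbon dioxide, `O=[C:3]=[O:4]`: C3 holds O4 and the old carbonyl oxygen, each by a double bond. The double bond from C6 to the unlabelled carbon is drawn on both sides of the arrow, and the methyl group and the five-membered ring are drawn unchanged. One molecule goes in and two come out.

At B3LYP-D3(BJ)/def2-SVP in the gas phase: electronic energies, counted from the minimum at the reactant end of the path; a bond's progress is the share made of its change in Wiberg bond order between the path's two ends. This step's barrier is 46.4 kcal/mol and its reaction energy -0.9 kcal/mol. At the saddle point C9-C3 measures 1.77 Å (bond order 0.57) and O4-C6 measures 2.19 Å (bond order 0.18). On the mean the two breaking bonds have come 60% of their way at the saddle point; the 60 steps of its class computed alike show a median of 61%, eight of ten between 60% and 63%: this step lies at the lower edge of that span, within a point of its end. These steps split at their median reaction energy, -3.3 kcal/mol: the more downhill half has its saddle points at a median of 62%, the other half at 61%: within a point of each other: in this class the two halves do not part; this step is of the less downhill half. Three classes, computed alike and ordered by their median reaction energies, each with that median and, behind it, the median of how far the bonds have come at its saddle points: 37 steps of the kind a 1,3-dipolar cycloaddition of a nitrile ylide to a nitrile: -58.2 kcal/mol, 23%; 64 steps of the kind a 1,3-dipolar cycloaddition of a diazo compound to a thiocarbonyl group: -21.1 kcal/mol, 32%; this step's own class, 60 steps: -3.3 kcal/mol, 61%. Of every 100 steps of this step's class 0 have the bond in C9-C3's place further along at the saddle point, 97 the one in O4-C6's place, and in 3 the two are level or no call can be made; in this step O4-C6 is the further along. Eight of ten or more of the steps of this step's class keep within 2 points of its median; allow for as much on a next step of the class.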